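`CCC/[C:3](C)=[S+:2]/[O-:9].c1cc([C:7]#[CH:4])co1`

On C3 of `CCC/[C:3](C)=[S+:2]/[O-:9]` sit a propyl group and a methyl group, and that carbon carries no hydrogen. As drawn, the propyl group stands trans to O9 and the methyl group stands cis to it. C3 is doubly bonded to S2, and S2 in turn is bonded to O9; S2 has a formal plus charge and O9 a formal minus charge. The partner is `c1cc([C:7]#[CH:4])co1`, a terminal alkyne. Its C4 is the terminal carbon of the triple bond and carries a hydrogen and nothing else. Its C7 is the inner carbon of the triple bond and is attached directly to a furan ring, at a ring carbon that is itself not bonded to the ring oxygen. None of the furan atoms is among those that change their bonds. In the reaction two bonds form, C3-C4 and O9-C7. In the same step C3-S2 drops to a single bond and C4-C7 drops to a double bond. The product is `CCC[C@:3]1(C)[CH:4]=[C:7](c2ccoc2)[O:9][S:2]1`, with a five-membered ring made up of C3, S2, O9, C7 and C4. S2 and O9 stay bonded to each other inside this ring, and the formal charges are gone. C3 keeps its propyl and methyl groups and has S2 and C4 as ring neighbours; with these four different groups it is a stereocentre, drawn as a single configuration. C7 keeps the furan ring and now has O9 beside it. C4 keeps its hydrogen, and the double bond of the ring runs between C4 and C7.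

A card of this reaction's class is counted over 43 reactions that we have computed ourselves, each with a path that joins its two ends; each is, as drawn, a 1,3-dipolar cycloaddition of a sulfine (a thiocarbonyl oxide) to an alkyne; all of them are computed here along the path that bonds the substituted carbon of the alkyne to the oxygen end of the dipole, and vary in the group trans to the oxygen on the thiocarbonyl S-oxide's methyl-bearing carbon and in the group on the triple bond. Energies are electronic energies at ωB97M-V/def2-TZVP//B3LYP-D3(BJ)/def2-SVP in the gas phase; a barrier counts from the separated molecules. From 18.5 kcal/mol to 23.8 kcal/mol run the middle eight tenths of the card's barriers; the median of all is 21.2 kcal/mol. Tried on its own members, each left out in turn, the median of the others misses the calculated barrier by 1.7 kcal/mol on the mean; 60% of these estimates lie within two kcal/mol. For this reaction the estimate, the median of the other members, is 21.0 kcal/mol. The barrier from the calculation itself is 23.8 kcal/mol. That lies at the upper edge of the span of the card's middle eight tenths. At 2.8 kcal/mol too low, the estimate's miss is larger than the card's mean error of 1.7 kcal/mol. At the saddle point, for C3-C4 eight of ten of the card's reactions have 2.06 Å to 2.26 Å, the card estimates 2.13 Å, and the calculation gives 2.04 Å; for O9-C7 eight of ten of the card's reactions have 2.08 Å to 2.44 Å, the card estimates 2.28 Å, and the calculation gives 2.44 Å. As judged by how far its bonds have changed, the saddle point is early.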